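`O=[c:4]1[o:8][c:5](-c2cccc(-c3ccccc3)c2)[n:7][s:2]1`

Two bonds have to break, C5-O8 and S2-C4, and no bond between a new pair of atoms has to be made, in the step drawn as `O=[c:4]1[o:8][c:5](-c2cccc(-c3ccccc3)c2)[n:7][s:2]1>>O=[C:4]=[O:8].c1ccc(-c2cccc([C:5]#[N+:7][S-:2])c2)cc1`. As drawn, from left to right, this step is a loss of carbon dioxide from a 1,3,4-oxathiazol-2-one to a nitrile sulfide. The reactant is a single neutral molecule with one five-membered ring. Read round from the carbonyl carbon C4, this ring runs through O8, C5, N7 and S2 and closes back on C4, and an exocyclic oxygen stands on C4 by a double bond. No ring atom bears hydrogen. The one substituent on the ring beyond that oxygen sits at C5: a phenyl ring that carries a second phenyl group meta to C5. The product side holds two molecules. One is carbon dioxide, `O=[C:4]=[O:8]`, whose central carbon is C4 and whose two oxygens are O8 and the exocyclic oxygen of the reactant. C4-O8 rises to a double bond. The other molecule, `[S-:2][N+:7]#[C:5]c1cccc(-c2ccccc2)c1`, ends in an open chain of three atoms, C5, N7 and S2. As drawn, C5 and N7 are joined by a triple bond, N7 bears a formal positive charge and S2 a formal negative charge. These two charges cancel, and the second product is neutral as a whole. S2 has N7 as its one bonded neighbour on this side, and O8 has C4 as its one bonded neighbour.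
A reaction energy is the difference between the separate, relaxed molecules of the two sides; both levels are run on one set of geometries, from B3LYP-D3(BJ)/def2-SVP; electronic energies in the gas phase are used throughout. This step's reaction energy reads 17.2 kcal/mol at M06-2X/def2-TZVP and 21.9 kcal/mol at ωB97M-V/def2-TZVP; that is a shift of +4.7 kcal/mol. Among the 261 steps counted for this class, the median shift is +4.7 kcal/mol and eight of ten fall between +4.4 kcal/mol and +5.0 kcal/mol; this step is among those counted and lies inside that span. With a further step of this class in hand, add 4.7 kcal/mol to its reaction energy at M06-2X/def2-TZVP to estimate the one at ωB97M-V/def2-TZVP, allowing 0.3 kcal/mol, as far as that span reaches from the median; what the margin covers is the shift's spread among the counted steps, not the error of either level. Worked on this step, 17.2 kcal/mol plus 4.7 kcal/mol makes 21.9 kcal/mol: the value at ωB97M-V/def2-TZVP, to the tenth.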